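Question: what happens, bond by bond, in the step `[CH:7]#[N+:2][S-:9].C[C:1](c1cccs1)=[O:3]>>C[C@:1]1(c2cccs2)[CH:7]=[N:2][S:9][O:3]1`, and where does it end?

Answer: C7-C1 and S9-O3 have to form, and the drawing shows no bond that breaks outright. C1-O3 drops to a single bond. C7-N2, drawn triple on the left, drops to a double bond. The right-hand side of the drawing holds a five-membered ring. Partner A is `[CH:7]#[N+:2][S-:9]`, which bears N2, C7 and S9, and partner B is `C[C:1](=[O:3])c1cccs1`, which bears C1 and O3. In partner A, C7 bears a single hydrogen, N2 carries the formal positive charge and S9 the formal negative charge. In partner B, C1 is the carbonyl carbon and O3 its oxygen, and C1 bears a methyl group and a thiophene ring. In the product C1 is a stereocentre, with the methyl group, the thiophene ring, O3 and C7 around it.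

As drawn, from left to right, this step is a 1,3-dipolar cycloaddition of a nitrile sulfide to a carbonyl group. This way round is one of two ways in which these two partners could add; calculation alone does not settle which way such partners take in an experiment.

The open questions are these. How long are the two new bonds at the transition state, and how far has each come? Which partner gives electrons? How high is the barrier, what does it cost to bend the partners into shape, and where does the step end?

The optimised saddle point has 1.94 Å for C7-C1 and 2.44 Å for S9-O3 at the transition state. The path then closes the ring, with a C7-C1 distance of 1.54 Å at the product end of the path and an S9-O3 distance of 1.73 Å.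

Now to how far each bond has come. By bond order is meant the Wiberg bond order in the IAO basis, by charge the IAO charge, at B3LYP-D3(BJ)/def2-SVP. The saddle point carries a bond order of 0.45 for C7-C1 at the transition state and a bond order of 0.28 for S9-O3. The two old multiple bonds stand at a bond order of 2.06 for C7-N2 and a bond order of 1.45 for C1-O3. C7-C1 has made 48% of its change in bond order, and S9-O3 has made 34% of its change in bond order. Where does this structure lie between reactant and product? The transition state is central, and along the path the bonds change in one stage.

Which partner gives electrons? Partner A has given up 0.21 e of charge at the transition state, and partner B has taken up 0.21 e of charge at the transition state. Turning to the frontier orbitals, the gap from the HOMO of partner A to the LUMO of partner B at B3LYP-D3(BJ)/def2-SVP, 4.4 eV, is smaller than the gap from the HOMO of partner B to the LUMO of partner A at B3LYP-D3(BJ)/def2-SVP, 6.2 eV.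

Next come the energies. For these, what follows is free energy (harmonic, 1 atm) at ωB97M-V/def2-TZVP on geometries from B3LYP-D3(BJ)/def2-SVP in the gas phase, with each barrier counted from the separated molecules, wherever nothing else is named. How high is the climb? The calculation finds a barrier of 34.2 kcal/mol at ωB97M-V/def2-TZVP//B3LYP-D3(BJ)/def2-SVP in the gas phase, in free energy (harmonic, 1 atm), above the separated molecules.

What does bending each partner into shape cost, in electronic energy? The 22.5 kcal/mol of electronic energy to distort partner A, the 13.2 kcal/mol of electronic energy to distort partner B and the electronic interaction energy of -18.5 kcal/mol between them add up to the barrier of 17.2 kcal/mol in electronic energy above the separated molecules at B3LYP-D3(BJ)/def2-SVP in the gas phase.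

Where does the step end? It closes with a -5.7 kcal/mol reaction energy at ωB97M-V/def2-TZVP//B3LYP-D3(BJ)/def2-SVP in the gas phase, in free energy (harmonic, 1 atm), between the separate, relaxed molecules of the two sides.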